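`CO[C:7]([CH:3]=[CH2:8])=[CH2:6].O=C/[CH:4]=[CH:9]/Cl`

Two carbon-carbon bonds have to be made and none has to be broken: C8-C9 forms between a methylene end of the diene and the chlorine-bearing carbon of the aldehyde, and C6-C4 forms between the other methylene end and the formyl-bearing carbon. The other changes are changes of bond order: C3-C7 rises to a double bond, while C8-C3, C7-C6 and C9-C4 each drop to a single bond.

The four-carbon partner is the diene `CO[C:7]([CH:3]=[CH2:8])=[CH2:6]`. Its chain runs C6, C7, C3, C8. C6 and C8 are the two methylene ends, C3 carries one hydrogen, and C7 carries the methoxy group, so the one substituent stands on an inner carbon of the diene, next to C6. The other partner is the aldehyde `O=C/[CH:4]=[CH:9]/Cl`, a chloropropenal. Its double bond joins C4 and C9. C4 bears the formyl group and one hydrogen, C9 bears the chlorine and one hydrogen, and the formyl group and the chlorine stand trans across that double bond.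

The path in question is exo, with the diene s-cis, and at the transition state the reacting atoms C6, C7, C3, C8, C9 and C4 form a ring of six atoms.

The product `CO[C:7]1=[CH:3][CH2:8][C@@H:9](Cl)[C@H:4](C=O)[CH2:6]1` is a cyclohexene, with a carbocycle of six members. The methoxy group stays on C7, at one end of the ring double bond, and C3, at the other end, keeps its one hydrogen. C8 and C6 are now ring methylenes. The chlorine stays on C9 and the formyl group on C4; these neighbouring ring carbons are stereocentres, with the configurations as drawn. One ring atom, C6, lies between the formyl-bearing C4 and the methoxy-bearing C7.

50 reactions that we have computed ourselves make up a card of this reaction's class: each, as drawn, a Diels-Alder reaction, each with a path that joins its two ends; all of them are computed here along the path that puts the dienophile's carbonyl, cyano or nitro group exo (away from the diene's inner carbons) and places the carbon that bears it 1,3 to the diene's substituted carbon on the new ring, and pair a 2-substituted open-chain diene with an (E)-1,2-disubstituted alkene. A barrier counts from the separated molecules; all energies are electronic, at ωB97M-V/def2-TZVP//B3LYP-D3(BJ)/def2-SVP in the gas phase. The card's median barrier is 19.4 kcal/mol, and eight of ten of its barriers lie between 16.4 kcal/mol and 24.2 kcal/mol. With each member left out in turn, the median of the others misses its barrier by 2.6 kcal/mol on the mean and comes within two kcal/mol for 54% of them. The card's estimate for this reaction, made without it, comes to 19.3 kcal/mol. Computed for this reaction itself, the barrier is 21.1 kcal/mol. This barrier lies inside the span in which eight of ten of the card's barriers lie. The estimate came out 1.8 kcal/mol too low, a miss smaller than the card's mean error of 2.6 kcal/mol. At the saddle point, C8-C9: between 2.07 Å and 2.18 Å in eight of ten of the card's reactions, 2.13 Å by the card's estimate, 2.04 Å in the calculation; C6-C4: between 2.26 Å and 2.47 Å in eight of ten of the card's reactions, 2.38 Å by the card's estimate, 2.47 Å in the calculation. The saddle point is early, judged by how far the bond changes have come.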